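Let us take this case the way a forecaster had to take it. What could the forecaster see? Only the drawn structures, the list of bonds that change, and the question asked. What could it not see? Any number from the calculation. So look with me at the same drawing: `C[O:2][C:4](=[O:3])[C:1](N)=[C:9]=[NH:6]>>[H]/[N:6]=[C:9](\[O:2]C)[C:1](N)=[C:4]=[O:3]`.

The reactant `C[O:2][C:4](=[O:3])[C:1](N)=[C:9]=[NH:6]` carries a methyl ester on C1, and C1 is also the end of a cumulated chain that runs through C9 to N6. In the product `[H]/[N:6]=[C:9](\[O:2]C)[C:1](N)=[C:4]=[O:3]` the methoxy group stands on C9. Read off what that takes. O2-C9 forms. C4-O2 breaks. The atoms O2, C4, C1 and C9 make up a ring of four at the transition state, and the methoxy oxygen passes from one carbon of that ring to the other.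

How did the forecaster reason from there? The forecaster pictured the lone pair of O2 attacking C9 while C4 would tighten toward a ketene. It reasoned that C9 should accept the oxygen readily, and that the amino group on C1 should help to spread the charge that builds up. Against this the forecaster argued that a ring of four would force poor angles at C1 and at C9. It also expected the two ends of the path to lie close in energy, with the product perhaps somewhat above. From these two sides the forecaster guessed a barrier that should be neither easy nor out of reach. For the geometry, the forecaster expected the breaking bond to be stretched but still present. It expected the forming bond to be the longer of the two, since C9 would have to rehybridise. With the oxygen pictured midway between its two carbons, the forecaster expected a central transition state.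

Now to the calculation, geometry before energy. Where does the oxygen start and where does it end? The calculation gives a C4-O2 distance of 1.35 Å at the reactant end of the path and an O2-C9 distance of 1.37 Å at the product end of the path. And at the saddle point? There the calculation gives 1.75 Å for O2-C9 and 1.63 Å for C4-O2 at the transition state. Is there any stop on the way? According to the calculation, the path runs in one stage.

How far have the two bonds changed at that point? A word on the yardstick is needed here: the bond orders are of Wiberg's kind, in the IAO basis and the charges are IAO charges, at B3LYP-D3(BJ)/def2-SVP. By that yardstick the calculation gives an O2-C9 bond order of 0.49 at the transition state and a C4-O2 bond order of 0.59. In the calculation, on average the two forming and breaking bonds stand at 47% of their change in bond order. It also gives a synchronicity of 0.97 at the transition state.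

What about the energies? You need the convention: barriers are counted from the minimum at the reactant end of the path; unless something else is named they are given in electronic energy, in the gas phase, at ωB97M-V/def2-TZVP//B3LYP-D3(BJ)/def2-SVP. The calculation gives a barrier of 33.0 kcal/mol in electronic energy above the minimum at the reactant end of the path at ωB97M-V/def2-TZVP//B3LYP-D3(BJ)/def2-SVP in the gas phase. For the two ends it gives a reaction energy of 9.7 kcal/mol in electronic energy between the minima at the two ends of the path at ωB97M-V/def2-TZVP//B3LYP-D3(BJ)/def2-SVP in the gas phase. At this level the product lies further above the reactant than the forecaster expected.

That leaves the verdicts, guess by guess. On the height of the climb: the blind forecast of 32.0 kcal/mol for the barrier in electronic energy above the minimum at the reactant end of the path at ωB97M-V/def2-TZVP//B3LYP-D3(BJ)/def2-SVP in the gas phase came out 1.0 kcal/mol too low, which counts as a hit. On the new bond: the blind forecast of 1.98 Å for O2-C9 at the transition state came out 0.23 Å too long. On the bond that is given up: the forecast of 1.82 Å for C4-O2 came out 0.19 Å too long. On the place of the saddle point along the path: the blind forecast that the transition state would be central holds: the transition state is central.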